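`C/[CH:1]=[S+:4]/[O-:6].COC(=O)C[C:9]#[CH:7]`

Notes to self on one sulfine step, starting from the drawing. C1 carries a methyl group and one hydrogen and is double-bonded to S4, which carries O6; S4 is drawn with a plus charge and O6 with a minus charge. On the other partner, C7 is the terminal alkyne carbon with its hydrogen, and C9 is the inner alkyne carbon, joined to a methylene group that leads on to the methyl ester group.

As drawn, the step is `C/[CH:1]=[S+:4]/[O-:6].COC(=O)C[C:9]#[CH:7]>>COC(=O)C[C:9]1=[CH:7][C@@H:1](C)[S:4][O:6]1`. C1-C7 forms and O6-C9 forms, so C1, S4, O6, C9 and C7 close into a ring of five atoms in the product. C1-S4 drops to a single bond, and C7-C9 drops from a triple to a double bond. The step drawn here, read from left to right, is a 1,3-dipolar cycloaddition of a sulfine (a thiocarbonyl oxide) to an alkyne. This sulfine has two forms, and this step starts from the one with the larger group on carbon across from the oxygen; its barrier and reaction energy count from that form alone.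

The saddle point and the minima on both sides were optimised at B3LYP-D3(BJ)/def2-SVP in gas phase; every other level here is a single point on those geometries. How high is the barrier, and how far does that number differ from level to level?

Unless something else is named, barriers are counted from the separated molecules and given in electronic energy, in the gas phase, at B3LYP-D3(BJ)/def2-SVP. The geometry's own level has a barrier that comes to 8.5 kcal/mol above the separated molecules, in electronic energy at B3LYP-D3(BJ)/def2-SVP in the gas phase. Strip the dispersion suffix from the name, keep the basis set, and the calculation on those geometries has a barrier that comes to 15.9 kcal/mol above the separated molecules, in electronic energy at B3LYP/def2-SVP//B3LYP-D3(BJ)/def2-SVP in the gas phase. Keep the dispersion term and swap the basis set, and the calculation on the same geometries comes out with a barrier that comes to 8.3 kcal/mol above the separated molecules, in electronic energy at B3LYP-D3(BJ)/6-31G(d)//B3LYP-D3(BJ)/def2-SVP in the gas phase. Next is a different functional with a different basis set, with a barrier that comes to 13.6 kcal/mol above the separated molecules, in electronic energy at M06-2X/6-311+G(d,p)//B3LYP-D3(BJ)/def2-SVP in the gas phase. The final level shares that basis set under another functional, and it has a barrier that comes to 16.2 kcal/mol above the separated molecules, in electronic energy at ωB97X-D/6-311+G(d,p)//B3LYP-D3(BJ)/def2-SVP in the gas phase.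

And the two ends of the step, in the same order of levels? The geometry's own level has a reaction energy that comes to -66.9 kcal/mol between the separate, relaxed molecules of the two sides, in electronic energy at B3LYP-D3(BJ)/def2-SVP in the gas phase. Next stands a reaction energy that comes to -60.6 kcal/mol between the separate, relaxed molecules of the two sides, in electronic energy at B3LYP/def2-SVP//B3LYP-D3(BJ)/def2-SVP in the gas phase. Then comes a reaction energy that comes to -65.7 kcal/mol between the separate, relaxed molecules of the two sides, in electronic energy at B3LYP-D3(BJ)/6-31G(d)//B3LYP-D3(BJ)/def2-SVP in the gas phase. The fourth entry is a reaction energy that comes to -64.3 kcal/mol between the separate, relaxed molecules of the two sides, in electronic energy at M06-2X/6-311+G(d,p)//B3LYP-D3(BJ)/def2-SVP in the gas phase. The final level has a reaction energy that comes to -62.6 kcal/mol between the separate, relaxed molecules of the two sides, in electronic energy at ωB97X-D/6-311+G(d,p)//B3LYP-D3(BJ)/def2-SVP in the gas phase.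

How far does each barrier sit from the one at the geometry's own level? With the suffix stripped, set against B3LYP-D3(BJ)/def2-SVP, B3LYP/def2-SVP//B3LYP-D3(BJ)/def2-SVP raises the barrier, counted from the separated molecules, by 7.4 kcal/mol; both barriers are in electronic energy in the gas phase. For the swapped basis set, set against B3LYP-D3(BJ)/def2-SVP, B3LYP-D3(BJ)/6-31G(d)//B3LYP-D3(BJ)/def2-SVP moves the barrier, counted from the separated molecules, by 0.2 kcal/mol: the two values count as about the same; both barriers are in electronic energy in the gas phase. With the next functional, set against B3LYP-D3(BJ)/def2-SVP, M06-2X/6-311+G(d,p)//B3LYP-D3(BJ)/def2-SVP raises the barrier, counted from the separated molecules, by 5.1 kcal/mol; both barriers are in electronic energy in the gas phase. And for the final level, set against B3LYP-D3(BJ)/def2-SVP, ωB97X-D/6-311+G(d,p)//B3LYP-D3(BJ)/def2-SVP raises the barrier, counted from the separated molecules, by 7.7 kcal/mol; both barriers are in electronic energy in the gas phase. Outside that comparison, ωB97M-V/def2-TZVP, which benchmarks usually find more accurate, gives this step a barrier of 19.0 kcal/mol and a reaction energy of -54.6 kcal/mol on the same geometries.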